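Take this step with me: `N[C:2](N)=[CH2:3].C=[CH:9][N:8](C)C>>C=[CH:9][C:2](N)(N)[CH2:3][N:8](C)C`. On seeing these structures the forecaster thought of a thermally disfavoured cyclic process of four electrons. What can you read off the drawing yourself? Partner A is `C=[CH:9][N:8](C)C`, which bears N8 and C9, and partner B is `[CH2:3]=[C:2](N)N`, which bears C2 and C3. Two bonds form, C9-C2 and N8-C3, while N8-C9 breaks and C2-C3 drops to a single bond. The dimethylamino group travels from C9 to C3, and C9 ends up on C2, the carbon that carries the two amino groups.

How high should such a step be? The forecaster pictured all four reacting atoms in one four-membered ring. It reasoned that the two amino groups would let C2 carry positive charge as the new carbon-carbon bond develops. It argued that C3 could push electron density toward N8, and that C2 could take it from C9. That push and pull should ease the barrier somewhat. The forecaster judged nitrogen to be a poor migrating group. It also reasoned that the amine would lose its lone-pair conjugation on leaving C9. Eclipsing in the ring should cost energy as well. The forecaster concluded that the barrier would lie above those of ordinary pericyclic additions, and that it would stay below that of a purely forbidden all-carbon case.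

And the geometry? The forecaster expected C9-C2 to be fairly long, because that bond should develop late. It expected N8-C9 to be substantially stretched already, since loss of that bond should release charge onto C2. Both partial bonds should have come about equally far, so the forecaster concluded that the transition state would sit centrally between reactant and product.

Keep all of that in mind, and turn to the calculation. Does the path stop anywhere on its way? The path runs in one stage. One convention before the climb: barriers are counted from the separated molecules; unless something else is named they are given in electronic energy, in the gas phase, at M06-2X/def2-TZVP//B3LYP-D3(BJ)/def2-SVP. How high is it, then? The barrier in electronic energy above the separated molecules in the gas phase, always with the saddle point and the minima on both sides as optimised at B3LYP-D3(BJ)/def2-SVP, comes to 66.8 kcal/mol at B3LYP-D3(BJ)/def2-SVP, 70.9 kcal/mol at ωB97M-V/def2-TZVP and 71.0 kcal/mol at M06-2X/def2-TZVP. The blind forecast of 47.0 kcal/mol for the barrier in electronic energy above the separated molecules at M06-2X/def2-TZVP//B3LYP-D3(BJ)/def2-SVP in the gas phase lies 24.0 kcal/mol under the calculated value.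

What does the climb consist of? The 28.1 kcal/mol of electronic energy to distort partner A, the 28.7 kcal/mol of electronic energy to distort partner B and the electronic interaction energy of 10.0 kcal/mol between them add up to the barrier of 66.8 kcal/mol in electronic energy above the separated molecules at B3LYP-D3(BJ)/def2-SVP in the gas phase. Which partner pays for its distortion? The electronic distortion energy of partner A at B3LYP-D3(BJ)/def2-SVP in the gas phase, 28.1 kcal/mol, and that of partner B, 28.7 kcal/mol, are about the same. And the frontier orbitals of the two partners? The gap from the HOMO of partner B to the LUMO of partner A at B3LYP-D3(BJ)/def2-SVP, 6.3 eV, is smaller than the gap from the HOMO of partner A to the LUMO of partner B at B3LYP-D3(BJ)/def2-SVP, 6.6 eV.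

Now look at the saddle point itself. The optimised structure has a C9-C2 distance of 1.84 Å at the transition state. The forecast of 2.15 Å for C9-C2 is 0.31 Å longer than the calculated value. Take the breaking bond next, which runs from an N8-C9 distance of 1.37 Å at the reactant end of the path to an N8-C9 distance of 1.51 Å at the transition state. The forecast of 2.05 Å for N8-C9 is 0.54 Å longer than the calculated value. The other new bond comes in with an N8-C3 distance of 1.95 Å, and the path ends with an N8-C3 distance of 1.44 Å at the product end of the path.

How far has each bond come in electronic terms? By bond order is meant the Wiberg bond order in the IAO basis, by charge the IAO charge, at B3LYP-D3(BJ)/def2-SVP. The saddle point carries an N8-C9 bond order of 0.89 at the transition state and a C2-C3 bond order of 1.16. On the two new bonds, the bond order of C9-C2 at the transition state, 0.57, is larger than that of N8-C3, 0.49. Counted as progress, C9-C2 has made 58% of its change in bond order at the transition state, and N8-C3 has made 47% of its change in bond order. For the breaking bond, N8-C9 has made 26% of its change in bond order. C9-C2 has thus come further than N8-C9, against the forecaster's guess that the two would have come about equally far. The three forming and breaking bonds have made 43% of their change in bond order on average. So where on the path does the saddle point stand? The blind forecast that the transition state would be central holds: the transition state is central.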